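I start with the drawing: `COC/[N:6]=[CH:2]/[O:3][c:9]1ccccc1>>COC[N:6]([CH:2]=[O:3])[c:9]1ccccc1`. N6 carries a methoxymethyl group and stands double-bonded to C2. C2 holds one hydrogen and is singly bonded to O3. O3 carries the phenyl ring through C9. In the product, N6 holds three groups: the methoxymethyl group, the phenyl ring and a formyl group built from C2 and O3.

As drawn, from left to right, this step is a Chapman rearrangement.

Now I list the bond changes. C9-N6 forms and C9-O3 breaks. O3-C2 rises to a double bond and C2-N6 drops to a single bond. The methoxymethyl group takes no part in these changes.

I have two questions. How high is the barrier for this step? How far does that barrier differ from one level to another?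

I fix the geometries next. The saddle point and the minima on both sides were optimised at B3LYP-D3(BJ)/def2-SVP, and every other level is a single point on those geometries. The level is B3LYP-D3(BJ)/def2-SVP in the gas phase and the energies are given in electronic energy, unless something else is named; a barrier is counted from the reactant at its lowest located minimum.

I take the differences before the barriers, and I begin with the dispersion term. At B3LYP-D3(BJ)/def2-SVP, in electronic energy, the D3(BJ) dispersion term lowers the barrier, counted from the reactant at its lowest located minimum, by 2.0 kcal/mol.

Next comes a level with another basis set and with the dispersion term gone. In electronic energy in the gas phase, the change from B3LYP-D3(BJ)/def2-SVP to B3LYP/6-31G(d)//B3LYP-D3(BJ)/def2-SVP moves the barrier, counted from the reactant at its lowest located minimum, by 0.9 kcal/mol, which counts as about the same.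

I restore the dispersion term and change the basis set again. In electronic energy in the gas phase, the change from B3LYP-D3(BJ)/def2-SVP to B3LYP-D3(BJ)/def2-TZVP//B3LYP-D3(BJ)/def2-SVP lowers the barrier, counted from the reactant at its lowest located minimum, by 2.1 kcal/mol.

Last comes a level with another functional and another basis set. In electronic energy in the gas phase, the change from B3LYP-D3(BJ)/def2-SVP to M06-2X/6-311+G(d,p)//B3LYP-D3(BJ)/def2-SVP raises the barrier, counted from the reactant at its lowest located minimum, by 2.8 kcal/mol.

Now I write down the barriers in the same order. My starting point is a barrier of 44.8 kcal/mol at B3LYP-D3(BJ)/def2-SVP in the gas phase, in electronic energy, above the reactant at its lowest located minimum. With the dispersion term taken away, the calculation gives a barrier of 46.8 kcal/mol at B3LYP/def2-SVP//B3LYP-D3(BJ)/def2-SVP in the gas phase, in electronic energy, above the reactant at its lowest located minimum. The next level gives a barrier of 45.7 kcal/mol at B3LYP/6-31G(d)//B3LYP-D3(BJ)/def2-SVP in the gas phase, in electronic energy, above the reactant at its lowest located minimum. I move on to a barrier of 42.7 kcal/mol at B3LYP-D3(BJ)/def2-TZVP//B3LYP-D3(BJ)/def2-SVP in the gas phase, in electronic energy, above the reactant at its lowest located minimum. The final saddle-point energy yields a barrier of 47.6 kcal/mol at M06-2X/6-311+G(d,p)//B3LYP-D3(BJ)/def2-SVP in the gas phase, in electronic energy, above the reactant at its lowest located minimum.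

One thing remains: where does the product stand against the reactant? I keep the same order. I begin with a reaction energy of -21.9 kcal/mol at B3LYP-D3(BJ)/def2-SVP in the gas phase, in electronic energy, between the reactant and the product, each at its lowest located minimum. The dispersion-free counterpart is a reaction energy of -18.6 kcal/mol at B3LYP/def2-SVP//B3LYP-D3(BJ)/def2-SVP in the gas phase, in electronic energy, between the reactant and the product, each at its lowest located minimum. Next I note a reaction energy of -17.7 kcal/mol at B3LYP/6-31G(d)//B3LYP-D3(BJ)/def2-SVP in the gas phase, in electronic energy, between the reactant and the product, each at its lowest located minimum. After that I have a reaction energy of -20.8 kcal/mol at B3LYP-D3(BJ)/def2-TZVP//B3LYP-D3(BJ)/def2-SVP in the gas phase, in electronic energy, between the reactant and the product, each at its lowest located minimum. I finish with a reaction energy of -20.9 kcal/mol at M06-2X/6-311+G(d,p)//B3LYP-D3(BJ)/def2-SVP in the gas phase, in electronic energy, between the reactant and the product, each at its lowest located minimum.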